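`C/[C:7](=[N:9]\C1CC1)[N-:1][N+:2]#[C:4]c1cc(F)cc(F)c1`

In the drawing, a cyclopropyl group sits on N9 and a phenyl ring with fluorine at both meta positions sits on C4, the two atoms that react: `C/[C:7](=[N:9]\C1CC1)[N-:1][N+:2]#[C:4]c1cc(F)cc(F)c1>>C[c:7]1[n:9](C2CC2)[c:4](-c2cc(F)cc(F)c2)[n:2][n:1]1`. As drawn, from left to right, this step is a ring closure of an N-imidoyl nitrile imine to a 4H-1,2,4-triazole. N9 and C4 are the two ends of an open chain of five atoms, which runs C4, N2, N1, C7, N9. At the C4 end, C4 is triple-bonded to N2, which carries the formal positive charge. N2 is bonded to N1, which carries the formal negative charge, and N1 is singly bonded to C7. C7 sits next to the other end of the chain: it bears a methyl group and is double-bonded to N9, the imine nitrogen. One bond forms, C4-N9, and it closes a five-membered ring of three nitrogens and two carbons. With alternating double bonds written into that ring, N1-C7 rises to a double bond and C7-N9 drops to a single bond. C4-N2 is written there as a double bond, where the reactant has a triple bond. N9 now bears three single bonds, to C4, to C7 and to its cyclopropyl group, and C4 now has two nitrogen neighbours beside its aryl ring. The product carries neither of the two formal charges. Barriers from the reactant at its lowest located minimum, in electronic energy, in the gas phase, on geometries optimised at B3LYP-D3(BJ)/def2-SVP. This step's barrier reads 7.5 kcal/mol at B3LYP/def2-SVP and 4.9 kcal/mol at B3LYP-D3(BJ)/def2-SVP, a move by -2.6 kcal/mol. The median move among 65 steps of its class computed alike is -1.5 kcal/mol; the middle eight tenths reach from -1.7 kcal/mol to -1.1 kcal/mol: this step lies under the lower end of that span. Take the barrier at B3LYP/def2-SVP of a next step computed alike and add the median of its class; the barrier at B3LYP-D3(BJ)/def2-SVP should lie within 0.4 kcal/mol of that: in the class itself that held for eight of ten or more of the steps. If nothing is added, this step's barrier at B3LYP/def2-SVP is 2.6 kcal/mol off the one at B3LYP-D3(BJ)/def2-SVP; the median puts the sum at 6.0 kcal/mol, a distance of 1.1 kcal/mol: outside the allowance. The 65 steps counted do not include this step.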